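The two reactions under discussion are, for the trimethylsiloxy member, `C[Si](C)(C)O[C@@H:5]1[CH:8]=[CH:1][C:7]1=O>>C[Si](C)(C)O/[CH:5]=[CH:8]\[CH:1]=[C:7]=O`, and, for the benzyl member, `O=[C:7]1[CH:1]=[CH:8][C@H:5]1Cc1ccccc1>>O=[C:7]=[CH:1]/[CH:8]=[CH:5]\Cc1ccccc1`. Taken from left to right as drawn, the one reaction is an electrocyclic ring opening of a cyclobutenone to a vinylketene and so is the other.

Both members share one labelled skeleton and one set of bond changes. On the left-hand side of each stands a four-membered ring of C5, C8, C1 and C7: C7 carries the carbonyl oxygen, C1 and C8 are joined by the ring double bond, and C5 is the saturated ring carbon, bound to C7 and C8 and bearing one hydrogen and the varied group. On the right-hand side of each stands an open chain with no ring, in which C5 is joined to C8, C8 to C1, and C1 to C7, and C7 ends in the carbonyl oxygen. The C7-C5 bond breaks. C8-C5 rises to a double bond, C7-C1 rises to a double bond, and C1-C8 drops to a single bond. The one group changed is the group on C5: the trimethylsiloxy member has a trimethylsiloxy group there, joined through its oxygen, and the benzyl member has a benzyl group, joined through its methylene carbon. On the left-hand side this group sits on C5, an atom of the breaking C7-C5 bond; on the right-hand side it sits on C5 again, at one end of the new C8-C5 double bond.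

Only the medium changes; the reaction energies stay electronic and at B3LYP-D3(BJ)/def2-SVP; reactants and products keep their gas-phase structures, and the solvent model is applied to these in a single-point calculation; a reaction energy is, for both members, the difference between the reactant and the product, each at its lowest located minimum, left-hand side subtracted from right-hand side; lower means further towards the negative; at 1.0 kcal/mol or less apart, two reaction energies are too close to call. In the gas phase the trimethylsiloxy member shows a reaction energy of -10.7 kcal/mol, the benzyl member one of -5.0 kcal/mol; the trimethylsiloxy member's reaction energy is the lower of the two, by 5.7 kcal/mol. The trimethylsiloxy member has a reaction energy of -10.1 kcal/mol in a conductor-like polarizable continuum model of toluene, the benzyl member one of -4.2 kcal/mol, so that the trimethylsiloxy member lies 5.9 kcal/mol lower. The difference, the benzyl member's reaction energy less the trimethylsiloxy member's, is what a formal exchange would cost or give: the benzyl member's reaction forwards together with the trimethylsiloxy member's backwards. From the gas phase to the conductor-like model of toluene, +0.6 kcal/mol is the shift of the trimethylsiloxy member's reaction energy and +0.8 kcal/mol that of the benzyl member's: the difference goes from +5.7 kcal/mol to +5.9 kcal/mol, a change of 0.2 kcal/mol. From 256 reactions of this class 275 pairs were formed and counted: 0.3 kcal/mol is the median size of a difference's change, 1.0 kcal/mol that of a reaction energy's shift; in eight pairs out of ten the change is 0.5 kcal/mol or less; ranking is possible in the gas phase for 198 pairs: in the conductor-like model of toluene the ranking comes out the same in 188, opposite in none, too close to call in 10; this pair is part of that count. Looking ahead to the next pair of this class, the difference in the gas phase is kept as the estimate in the conductor-like model of toluene, with 0.5 kcal/mol either way covering eight cases out of ten; the lower member stays the lower in 188 of 198 pairs that can be ranked; single reaction energies are shifted at least twice as much, 1.0 kcal/mol against 0.3 kcal/mol in the median; what is measured is the change of medium, not the error of the continuum model. This pair's own difference changes by 0.2 kcal/mol between the two settings, within the rule's 0.5 kcal/mol; the trimethylsiloxy member stays the lower member, in the gas phase and in the conductor-like model of toluene.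

How often such an estimate holds was counted on some computed cases of the class; for further cases it may hold less often.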